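Student: If I keep the same structures for this step and change only the level of theory, how far does the barrier differ from level to level?

Tutor: Let's start with what is drawn. The azide `CS(=O)(=O)[N:7]=[N+:6]=[N-:4]` carries a methylsulfonyl group on N7, the nitrogen at one end of its chain of three. N6 stands in the middle and N4 at the open end. The alkene `C1CC[C:5](=[CH2:9])C1` has its double bond between C5, a carbon of a five-membered ring, and C9, a methylene end. Here is the whole step:

`CS(=O)(=O)[N:7]=[N+:6]=[N-:4].C1CC[C:5](=[CH2:9])C1>>CS(=O)(=O)[N:7]1[N:6]=[N:4][CH2:9][C:5]12CCCC2`

Two bonds form, N7-C5 and N4-C9. C5-C9 drops to a single bond. N7-N6 drops to a single bond as well. The product holds a new five-membered ring of N7, N6, N4, C9 and C5, and C5 is shared with the original carbon ring.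

As drawn, from left to right, this step is a 1,3-dipolar cycloaddition of an azide to an alkene.

At the saddle point, the reacting atoms form a ring of five atoms. That saddle point and the minima on both sides were optimised at B3LYP-D3(BJ)/def2-SVP, and every other level is a single point on those geometries. This leaves three open questions. How high is the barrier at each level? What is the reaction energy at each? And how large is each shift against the geometry's own level?

Let's begin with the barrier. Here, energies are given in electronic energy at B3LYP-D3(BJ)/def2-SVP in the gas phase and a barrier is counted from the separated molecules, unless something else is named. On that footing, the calculation gives a 9.0 kcal/mol barrier at B3LYP-D3(BJ)/def2-SVP in the gas phase, in electronic energy, above the separated molecules.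

Now take the other levels, one functional after another and one basis set after another. The first of them yields a 14.9 kcal/mol barrier at M06-2X/6-311+G(d,p)//B3LYP-D3(BJ)/def2-SVP in the gas phase, in electronic energy, above the separated molecules. The second yields a 20.0 kcal/mol barrier at M06-2X/def2-TZVP//B3LYP-D3(BJ)/def2-SVP in the gas phase, in electronic energy, above the separated molecules. The third brings a 9.5 kcal/mol barrier at PBE0-D3(BJ)/def2-SVP//B3LYP-D3(BJ)/def2-SVP in the gas phase, in electronic energy, above the separated molecules. The fourth brings a 14.0 kcal/mol barrier at PBE0-D3(BJ)/def2-TZVP//B3LYP-D3(BJ)/def2-SVP in the gas phase, in electronic energy, above the separated molecules.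

The reaction energies come in the same order. The geometry's own level has a -30.7 kcal/mol reaction energy at B3LYP-D3(BJ)/def2-SVP in the gas phase, in electronic energy, between the separate, relaxed molecules of the two sides. Next comes a -33.6 kcal/mol reaction energy at M06-2X/6-311+G(d,p)//B3LYP-D3(BJ)/def2-SVP in the gas phase, in electronic energy, between the separate, relaxed molecules of the two sides, and then a -27.2 kcal/mol reaction energy at M06-2X/def2-TZVP//B3LYP-D3(BJ)/def2-SVP in the gas phase, in electronic energy, between the separate, relaxed molecules of the two sides. The third of the other levels has a -37.6 kcal/mol reaction energy at PBE0-D3(BJ)/def2-SVP//B3LYP-D3(BJ)/def2-SVP in the gas phase, in electronic energy, between the separate, relaxed molecules of the two sides. The fourth has a -29.8 kcal/mol reaction energy at PBE0-D3(BJ)/def2-TZVP//B3LYP-D3(BJ)/def2-SVP in the gas phase, in electronic energy, between the separate, relaxed molecules of the two sides.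

That leaves your question itself, the size of each shift, level by level. To begin, going from B3LYP-D3(BJ)/def2-SVP to M06-2X/6-311+G(d,p)//B3LYP-D3(BJ)/def2-SVP, in electronic energy in the gas phase, raises the barrier, counted from the separated molecules, by 5.9 kcal/mol. Then, going from B3LYP-D3(BJ)/def2-SVP to M06-2X/def2-TZVP//B3LYP-D3(BJ)/def2-SVP, in electronic energy in the gas phase, raises the barrier, counted from the separated molecules, by 11.0 kcal/mol. For the third level, going from B3LYP-D3(BJ)/def2-SVP to PBE0-D3(BJ)/def2-SVP//B3LYP-D3(BJ)/def2-SVP, in electronic energy in the gas phase, moves the barrier, counted from the separated molecules, by 0.5 kcal/mol: the two values count as about the same. Finally, going from B3LYP-D3(BJ)/def2-SVP to PBE0-D3(BJ)/def2-TZVP//B3LYP-D3(BJ)/def2-SVP, in electronic energy in the gas phase, raises the barrier, counted from the separated molecules, by 5.0 kcal/mol.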